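Between the labelled atoms of `N#C[C:8]1=[C:5](C#N)[C@@H:6]2[CH2:11][CH2:1][C@H:7]1[CH:4]=[C:10]2c1cccnc1>>N#C[c:8]1[c:5](C#N)[cH:6][c:10](-c2cccnc2)[cH:4][cH:7]1.[CH2:11]=[CH2:1]`, the bonds to be broken are C6-C11 and C7-C1, and no bond has to be made between atoms that start apart. The step drawn here, read from left to right, is a retro-Diels-Alder loss of an alkene from a bicyclooctadiene to an arene.

The reactant `N#C[C:5]1=[C:8](C#N)[C@@H:7]2[CH:4]=[C:10](c3cccnc3)[C@H:6]1[CH2:11][CH2:1]2` is a bicyclic diene with two bridgehead carbons, C6 and C7, each carrying one hydrogen. Three bridges of two carbons join these bridgeheads, so the skeleton as drawn holds three six-membered rings. One bridge is saturated: it consists of the two methylene carbons C11 and C1, with C11 attached to C6 and C1 attached to C7. Another bridge is the double bond C5-C8, and each of its two carbons bears a cyano group; C5 is attached to C6, and C8 to C7. The remaining bridge is the double bond C4-C10. C10 is attached to C6 and carries a pyridyl ring, bound through a carbon separated from the ring nitrogen by one further carbon; C4 is attached to C7 and carries one hydrogen.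

With C6-C11 and C7-C1 broken, C1-C11 rises to a double bond, and the two methylene carbons leave as ethene, `C=C`. The other six carbons remain as one new benzene ring, `N#C[c:8]1[cH:7][cH:4][c:10](-c2cccnc2)[cH:6][c:5]1C#N`. In this ring C6-C5, C6-C10, C8-C7 and C7-C4 gain double-bond character, while C5-C8 and C4-C10 give up part of theirs. C5 and C8 still bear the cyano groups, C10 bears the pyridyl ring, and C4, C6 and C7 bear one hydrogen each.

In this class one molecule passes through the saddle point; level, geometries and harmonic frequencies: B3LYP-D3(BJ)/def2-SVP, gas phase; both barriers count from the reactant at its lowest located minimum. The energy that vibrations keep at absolute zero, the zero-point energy, differs between starting point and saddle point: that difference is added. The barrier goes from 30.9 kcal/mol in electronic energy to 28.0 kcal/mol with zero-point energy: by -2.9 kcal/mol. Over 113 counted reactions of the class: a median of -2.7 kcal/mol, -3.0 kcal/mol to -2.5 kcal/mol for four in five. Among these reactions a correction of -2.7 kcal/mol brought the electronic barrier to the one with zero-point energy, within a margin of 0.3 kcal/mol, in at least four cases in five. 30.9 kcal/mol less 2.7 kcal/mol leaves 28.2 kcal/mol; computed: 28.0 kcal/mol; the gap, 0.2 kcal/mol, lies inside the margin.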